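In `C[C:1]1=[CH:2][CH:5]=[CH:9]C1.CC(=O)OC[CH:8]=[O:7]>>CC(=O)OC[C@H:8]1[C@@H:9]2C[C@@:1](C)([CH:2]=[CH:5]2)[O:7]1`, a methyl group sits on C1, one end of the four-carbon unit C1, C2, C5, C9 in the five-membered ring. The other end, C9, carries a hydrogen, and a ring methylene links it to C1. The aldehyde carbon C8 bears the acetoxymethyl group and is double-bonded to O7. As drawn, from left to right, this step is a hetero-Diels-Alder reaction of a diene with a heterodienophile. The new bonds are C9-C8 and C1-O7. C5-C2 rises to a double bond, while C9-C5, C2-C1 and C8-O7 each drop to a single bond. At the transition state the reacting atoms form a ring of six atoms, and the shape is endo, with the acetoxymethyl group as reference.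

The forecaster reasoned that the acetoxymethyl group slightly activates the carbonyl. The forecaster judged an uncatalysed aldehyde a weak dienophile beside an alkene bearing a conjugated electron-withdrawing group. The barrier would then lie somewhat above that of a good carbocyclic cycloaddition. The forecaster reasoned that the carbonyl pi bond is strong, and it expected a step clearly downhill but less so than a carbocyclic cycloaddition.

What follows is electronic energy at ωB97M-V/def2-TZVP on geometries from B3LYP-D3(BJ)/def2-SVP in the gas phase, with each barrier counted from the separated molecules, wherever nothing else is named. For this step the calculation arrives at a barrier that comes to 14.9 kcal/mol above the separated molecules, in electronic energy at ωB97M-V/def2-TZVP//B3LYP-D3(BJ)/def2-SVP in the gas phase. The blind forecast of 27.0 kcal/mol for the barrier in electronic energy above the separated molecules at ωB97M-V/def2-TZVP//B3LYP-D3(BJ)/def2-SVP in the gas phase proved 12.1 kcal/mol too high.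

Zero-point energy is the first term on the way from the bare electronic energy, and it leads to a barrier that comes to 17.2 kcal/mol above the separated molecules, in electronic energy with zero-point energy at ωB97M-V/def2-TZVP//B3LYP-D3(BJ)/def2-SVP in the gas phase. Enthalpy is the next kind, with a barrier that comes to 16.4 kcal/mol above the separated molecules, in enthalpy at ωB97M-V/def2-TZVP//B3LYP-D3(BJ)/def2-SVP in the gas phase. Free energy comes after it, with a barrier that comes to 30.0 kcal/mol above the separated molecules, in free energy (harmonic, 1 atm) at ωB97M-V/def2-TZVP//B3LYP-D3(BJ)/def2-SVP in the gas phase. The treatment of low modes after Grimme places the entropy of each vibration between that of a harmonic oscillator and that of a free rotor, the closer to the rotor the softer the vibration, while zero-point energy and enthalpy stay harmonic. This treatment gives a barrier that comes to 31.0 kcal/mol above the separated molecules, in free energy (low modes after Grimme, 1 atm) at ωB97M-V/def2-TZVP//B3LYP-D3(BJ)/def2-SVP in the gas phase. The standard state is the remaining choice: the harmonic treatment has a barrier that comes to 28.1 kcal/mol above the separated molecules, in free energy (harmonic, 1 M) at ωB97M-V/def2-TZVP//B3LYP-D3(BJ)/def2-SVP in the gas phase, and the low-mode treatment has a barrier that comes to 29.1 kcal/mol above the separated molecules, in free energy (low modes after Grimme, 1 M) at ωB97M-V/def2-TZVP//B3LYP-D3(BJ)/def2-SVP in the gas phase.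

The barrier also depends on the method applied to the same structures. Keeping the structures of the saddle point and of the minima on both sides as B3LYP-D3(BJ)/def2-SVP gave them, the barrier in electronic energy above the separated molecules in the gas phase is 11.4 kcal/mol at B3LYP-D3(BJ)/def2-SVP, 18.1 kcal/mol at B3LYP/6-31G(d), 15.4 kcal/mol at ωB97X-D/6-311+G(d,p) and 14.9 kcal/mol at ωB97M-V/def2-TZVP. Taken one method at a time, set against B3LYP-D3(BJ)/def2-SVP, B3LYP/6-31G(d)//B3LYP-D3(BJ)/def2-SVP raises the barrier, counted from the separated molecules, by 6.7 kcal/mol; both barriers are in electronic energy in the gas phase. In the same comparison, set against B3LYP-D3(BJ)/def2-SVP, ωB97X-D/6-311+G(d,p)//B3LYP-D3(BJ)/def2-SVP raises the barrier, counted from the separated molecules, by 4.0 kcal/mol; both barriers are in electronic energy in the gas phase.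

The step ends with a reaction energy that comes to -9.9 kcal/mol between the minima at the two ends of the path, in electronic energy at ωB97M-V/def2-TZVP//B3LYP-D3(BJ)/def2-SVP in the gas phase. It also has a reaction energy that comes to -5.7 kcal/mol between the minima at the two ends of the path, in electronic energy at B3LYP-D3(BJ)/def2-SVP in the gas phase. It further has a reaction energy that comes to -16.3 kcal/mol between the separate, relaxed molecules of the two sides, in electronic energy at ωB97M-V/def2-TZVP//B3LYP-D3(BJ)/def2-SVP in the gas phase. The blind forecast of -14.0 kcal/mol for the reaction energy in electronic energy between the separate, relaxed molecules of the two sides at ωB97M-V/def2-TZVP//B3LYP-D3(BJ)/def2-SVP in the gas phase proved 2.3 kcal/mol too high.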